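`C/C(c1ccco1)=[C:5]1/[CH2:6][C:8](=O)[O:2]1`

Two bonds have to break here, C6-C8 and O2-C5, and you can find both in `C/C(c1ccco1)=[C:5]1/[CH2:6][C:8](=O)[O:2]1>>CC(c1ccco1)=[C:5]=[CH2:6].O=[C:8]=[O:2]`. The step drawn here, read from left to right, is a loss of carbon dioxide from a 4-alkylidene beta-lactone to an allene. What does the reactant look like? Its ring has four atoms: go round from C5 to C6, on to C8, on to O2, and O2 closes back onto C5. What sits on C5? It carries an exocyclic double bond to an alkene carbon, and that carbon bears a methyl group and a furan ring, attached through the ring carbon next to the furan oxygen. C6 is a methylene carbon with two hydrogens. And C8? It is the carbonyl carbon of the lactone, bearing a doubly bonded oxygen beside its ring bonds. Now look at the right-hand side, where you have two molecules in place of one. What is new in them? C6-C5 rises to a double bond, which gives you the allene `[CH2:6]=[C:5]=C(C)c1ccco1`: C5 now stands between two double bonds, and C6 is its methylene end. C8-O2 rises to a double bond as well, and C8 now bears two doubly bonded oxygens in carbon dioxide, `O=C=O`. In this class one molecule passes through the saddle point; its barriers here are measured from the reactant at its lowest located minimum, at B3LYP-D3(BJ)/def2-SVP, on that level's own geometries and harmonic frequencies, the gas ideal at 1 atm, 298.15 K. To the electronic barrier are added the changes in zero-point energy and thermal enthalpy and the entropy term, which is minus the temperature times the change in entropy. This step's barrier: 49.5 kcal/mol in electronic energy, 45.4 kcal/mol in free energy; the correction is -4.1 kcal/mol. Taken alone the entropy term amounts to -1.7 kcal/mol; with one molecule, translation is kept and rotation nearly so, and what changes is vibration. 60 steps counted for the class: a median correction of -3.9 kcal/mol, four in five between -4.5 kcal/mol and -3.1 kcal/mol; this step's correction lies inside that range. Taking 3.9 kcal/mol off the electronic barrier of each of these steps gave the one in free energy to within 0.8 kcal/mol in at least four cases in five: the margin to keep. The rule's answer for this step is 45.6 kcal/mol, the calculated barrier 45.4 kcal/mol; they part by 0.2 kcal/mol: inside the margin.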